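`N[c:8]1[nH][n:3][cH:6][n:5]1`

Notes to self, triazole ring opening. The ring in which the bonds change at the saddle point has three atoms: H6, C6 and N5. H6 starts on C6 and ends on N5, its direct neighbour in the five-membered ring of `N[c:8]1[nH][n:3][cH:6][n:5]1`. The whole step is `N[c:8]1[nH][n:3][cH:6][n:5]1>>N[C+:8](N[N+:3]#[C-:6])[NH-:5]`.

Reading the drawn structures. C6-H6 breaks and N5-H6 forms, which is the hydrogen shift. In the same step N5-C6 breaks, so the five-membered ring opens and the product `N[C+:8](N[N+:3]#[C-:6])[NH-:5]` is a chain. C6 is then attached to N3 alone, drawn with a formal negative charge, and N3 carries a formal positive charge. N5 now bears the former H6 and is drawn with a negative charge, next to C8 drawn with a positive charge. C8 keeps its amino group and its link to the ring nitrogen that bears a hydrogen. So a neutral ring without formal charges turns into an open chain drawn with four of them.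

Questions to keep open while reading on. How high is the saddle point for this step? How much does that number move when the energy is taken again at another level on the same set of optimised structures? Which way does each change go?

Convention before any energy: barriers are counted from the minimum at the reactant end of the path; unless something else is named they are given in electronic energy, in the gas phase, at B3LYP-D3(BJ)/def2-SVP. Starting with the level of the geometries, the calculation gives a barrier in electronic energy above the minimum at the reactant end of the path at B3LYP-D3(BJ)/def2-SVP in the gas phase that comes to 93.7 kcal/mol. For the two ends of the path it gives a 51.0 kcal/mol reaction energy in electronic energy between the minima at the two ends of the path at B3LYP-D3(BJ)/def2-SVP in the gas phase.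

Next level, single points only. The calculation gives a barrier in electronic energy above the minimum at the reactant end of the path at M06-2X/def2-TZVP//B3LYP-D3(BJ)/def2-SVP in the gas phase that comes to 98.0 kcal/mol. Against the starting value, in electronic energy in the gas phase, the change from B3LYP-D3(BJ)/def2-SVP to M06-2X/def2-TZVP//B3LYP-D3(BJ)/def2-SVP raises the barrier, counted from the minimum at the reactant end of the path, by 4.2 kcal/mol. The ends of the path are separated here by a 49.1 kcal/mol reaction energy in electronic energy between the minima at the two ends of the path at M06-2X/def2-TZVP//B3LYP-D3(BJ)/def2-SVP in the gas phase.

Third level, same procedure. The calculation gives a barrier in electronic energy above the minimum at the reactant end of the path at ωB97M-V/def2-TZVP//B3LYP-D3(BJ)/def2-SVP in the gas phase that comes to 96.5 kcal/mol. For the ends of the path it gives a 50.4 kcal/mol reaction energy in electronic energy between the minima at the two ends of the path at ωB97M-V/def2-TZVP//B3LYP-D3(BJ)/def2-SVP in the gas phase. As for the shift, in electronic energy in the gas phase, the change from B3LYP-D3(BJ)/def2-SVP to ωB97M-V/def2-TZVP//B3LYP-D3(BJ)/def2-SVP raises the barrier, counted from the minimum at the reactant end of the path, by 2.8 kcal/mol.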